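I start from what is drawn. The reactant is `C/[C:8]([C:4](=[O:2])[NH:1]N)=[CH:7]/O`. C8 carries a methyl group. On one side C8 is joined to C4, the carbon that is double-bonded to O2 and bonded to N1. N1 bears a hydrogen and a further amino nitrogen. On the other side C8 is double-bonded to C7, and C7 bears a hydroxyl group and a hydrogen.

Now the product, `C[C:8](=[C:4]=[O:2])[C@H:7](O)[NH:1]N`. N1 has moved. N1-C4 breaks. N1-C7 forms. C8-C7 drops to a single bond. C4-C8 rises to a double bond. C7 now has four single bonds, to C8, to N1, to the hydroxyl oxygen and to hydrogen. C4 keeps O2 and is doubly bonded on both sides. The reacting atoms N1, C4, C8 and C7 form a ring of four atoms at the transition state.

What would one expect from that alone? The forecaster reasoned that a nitrogen bridging two carbons in so small a ring should be costly. It reasoned that the reactant would give up the conjugation of its amide and enol parts, and that the product should be the less stable side. The forecaster thought that C7 would be a poor target for the lone pair of N1, since the hydroxyl group should feed electrons to it. It reasoned that the old bond to C4 should therefore loosen first, and that the new bond to C7 would form only afterwards. The forecaster pictured a path that would run in two stages over a single saddle. It reasoned that the saddle should already look like the product side, so it expected a late one.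

Now I walk the path. I fix my conventions. For energies, barriers are counted from the minimum at the reactant end of the path; unless something else is named they are given in electronic energy, in the gas phase, at B3LYP-D3(BJ)/def2-SVP. For the bonds, bond orders are Wiberg bond orders in the IAO basis.

I look at the two bonds of N1 near the top. The calculation gives this much: 50% into the stretch of the path in which the bonds change, the electronic energy at B3LYP-D3(BJ)/def2-SVP in the gas phase stands at 52.9 kcal/mol above the minimum at the reactant end of the path; N1-C7 is 2.13 Å long (bond order 0.32), N1-C4 is 1.52 Å long (0.85). Where is the saddle itself? According to the calculation, the transition state comes at 52% of the stretch of the path in which the bonds change. The climb comes out as a barrier of 53.1 kcal/mol in electronic energy above the minimum at the reactant end of the path at B3LYP-D3(BJ)/def2-SVP in the gas phase. On the same geometries the calculation gives a barrier of 53.8 kcal/mol in electronic energy above the minimum at the reactant end of the path at ωB97M-V/def2-TZVP//B3LYP-D3(BJ)/def2-SVP in the gas phase. On the height: the blind forecast of 50.0 kcal/mol for the barrier in electronic energy above the minimum at the reactant end of the path at B3LYP-D3(BJ)/def2-SVP in the gas phase came out 3.1 kcal/mol too low. On the position of the saddle: the blind forecast that the transition state would be late does not hold: judged by how far the bond changes have come, the transition state is early.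

Next I go past the top and look at the same two bonds again. In the calculation, 75% into the stretch of the path in which the bonds change, the electronic energy at B3LYP-D3(BJ)/def2-SVP in the gas phase stands at 33.0 kcal/mol above the minimum at the reactant end of the path; N1-C7 is 1.53 Å long (bond order 0.87), N1-C4 is 1.75 Å long (0.52).

How do the two changes sit along the path? The calculation finds that N1-C7 is half changed at 55% of the stretch of the path in which the bonds change, and that N1-C4 is half changed at 70% of that stretch. On the sequence: the blind forecast that N1-C4 would change before N1-C7 along the path has the numbers leaning against it: they put N1-C7 ahead, though not by enough on every measure for a firm call. On the shape of the path: the forecast that the path would run in two stages does not hold: the path has a single stage.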